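Groups at the reacting ends come first. In `CC[N+:1](=[CH2:5])[O-:8]`, N1 carries an ethyl group and the positive charge, and is double-bonded to C5, a methylene end with two hydrogens, while O8 carries the negative charge. In `CCOC[C:7]#[CH:6]`, a terminal alkyne, C6 bears one hydrogen and C7 bears an ethoxymethyl group, a methylene linked through an ether oxygen to an ethyl group. The other side of the step is one molecule, `CCOC[C:7]1=[CH:6][CH2:5][N:1](CC)[O:8]1`. As drawn, from left to right, this step is a 1,3-dipolar cycloaddition of a nitrone to an alkyne.

The product is a neutral five-membered ring made of N1, C5, C6, C7 and O8. Two bonds are new. C5-C6 forms between the methylene end of the nitrone and the hydrogen-bearing alkyne carbon. O8-C7 forms between the nitrone oxygen and the alkyne carbon with the ethoxymethyl group. No bond between labelled atoms is gone outright: C5-N1 drops to a single bond, and C6-C7, triple in the alkyne, is a double bond in the ring. The formal charges on N1 and O8 are gone on the product side. C7 now bears both O8 and the ethoxymethyl group.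

Both levels are run on one set of geometries, from B3LYP-D3(BJ)/def2-SVP; by reaction energy is meant the difference between the separate, relaxed molecules of the two sides; the energies are electronic, in the gas phase. This step's reaction energy is -51.5 kcal/mol at B3LYP-D3(BJ)/def2-SVP and -43.5 kcal/mol at B3LYP-D3(BJ)/def2-TZVP, a shift of +8.0 kcal/mol. Within the class, over 416 counted steps, the shift has a median of +7.6 kcal/mol, eight of ten from +6.4 kcal/mol to +8.9 kcal/mol; this step is among those counted and lies inside that span. As to a further step of the class, the estimate of the reaction energy at B3LYP-D3(BJ)/def2-TZVP is the value at B3LYP-D3(BJ)/def2-SVP plus 7.6 kcal/mol, usually to within 1.3 kcal/mol (how far that span reaches from its median); the margin is on the shift between the two levels alone, not on how accurate either level is. This step by the rule: -51.5 kcal/mol plus 7.6 kcal/mol comes to -43.9 kcal/mol, against -43.5 kcal/mol at B3LYP-D3(BJ)/def2-TZVP; the difference, 0.4 kcal/mol, is inside the margin.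

How often such an estimate holds was counted on some computed cases of the class; for further cases it may hold less often.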